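How high is the barrier when this azide closes onto its ring nitrogen, and what exactly does that number count?

Let us begin with what is drawn: `Brc1cc[n:6][c:7]([N:5]=[N+:8]=[N-:2])c1>>Brc1cc[n:6]2[n:2][n:8][n:5][c:7]2c1`. The azide chain N5, N8, N2 hangs from C7 of a pyridine ring. C7 is bonded directly to the ring nitrogen N6, and bromine sits on the ring carbon para to N6. On the right, the terminal nitrogen N2 is bonded to N6, and that new bond is N6-N2. The product carries a five-membered ring fused to the six-membered one. The step drawn here, read from left to right, is an azide-tetrazole ring closure.

Before any number, think about what the structures suggest. The forecaster reasoned that N6 would attack N2 with its lone pair. It expected the cost to lie in bending the azide and in giving up delocalisation in the chain and the pyridine ring. The forecaster thought the chain was already held beside N6, and that this would spare part of the climb. Bromine should weaken N6 as a nucleophile and raise the barrier a little. For the end of the step, the forecaster argued that a new ring and an extra sigma bond would pay for those losses. The closed form should lie somewhat below the open azide, with the bromine trimming the margin.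

Now we can attach numbers. To fix the convention, the level is ωB97M-V/def2-TZVP//B3LYP-D3(BJ)/def2-SVP in the gas phase and the energies are given in electronic energy, unless something else is named; a barrier is counted from the reactant at its lowest located minimum. For this closure, the calculation finds a barrier in electronic energy above the reactant at its lowest located minimum at ωB97M-V/def2-TZVP//B3LYP-D3(BJ)/def2-SVP in the gas phase that comes to 20.5 kcal/mol. The blind forecast of 22.0 kcal/mol for the barrier in electronic energy above the reactant at its lowest located minimum at ωB97M-V/def2-TZVP//B3LYP-D3(BJ)/def2-SVP in the gas phase lies 1.5 kcal/mol over the calculated value and counts as a hit.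

Your second question begins with the starting point. One molecule closes on itself here, so there are no two partners to pull apart. The path still has a minimum of its own at the reactant end, and from that zero we get a barrier in electronic energy above the minimum at the reactant end of the path at ωB97M-V/def2-TZVP//B3LYP-D3(BJ)/def2-SVP in the gas phase that comes to 20.5 kcal/mol.

Next comes the choice of method. Keeping the structures of the saddle point and of the minima on both sides as B3LYP-D3(BJ)/def2-SVP gave them, the barrier in electronic energy above the reactant at its lowest located minimum in the gas phase is 21.1 kcal/mol at B3LYP-D3(BJ)/def2-SVP, 21.7 kcal/mol at M06-2X/6-31G(d), 24.0 kcal/mol at M06-2X/def2-TZVP, 22.3 kcal/mol at ωB97X-D/def2-TZVP and 20.5 kcal/mol at ωB97M-V/def2-TZVP. Now take the shifts one at a time. In electronic energy in the gas phase, the change from B3LYP-D3(BJ)/def2-SVP to M06-2X/6-31G(d)//B3LYP-D3(BJ)/def2-SVP moves the barrier, counted from the reactant at its lowest located minimum, by 0.6 kcal/mol, which counts as about the same. Then, in electronic energy in the gas phase, the change from B3LYP-D3(BJ)/def2-SVP to M06-2X/def2-TZVP//B3LYP-D3(BJ)/def2-SVP raises the barrier, counted from the reactant at its lowest located minimum, by 2.9 kcal/mol. And in electronic energy in the gas phase, the change from B3LYP-D3(BJ)/def2-SVP to ωB97X-D/def2-TZVP//B3LYP-D3(BJ)/def2-SVP raises the barrier, counted from the reactant at its lowest located minimum, by 1.2 kcal/mol.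

Finally, where does the step lead? The closure has a reaction energy of -3.2 kcal/mol in electronic energy between the minima at the two ends of the path at ωB97M-V/def2-TZVP//B3LYP-D3(BJ)/def2-SVP in the gas phase. It also has a reaction energy of -3.2 kcal/mol in electronic energy between the separate, relaxed molecules of the two sides at ωB97M-V/def2-TZVP//B3LYP-D3(BJ)/def2-SVP in the gas phase. The geometry's own method gives a reaction energy of 2.4 kcal/mol in electronic energy between the minima at the two ends of the path at B3LYP-D3(BJ)/def2-SVP in the gas phase. The blind forecast of -4.0 kcal/mol for the reaction energy in electronic energy between the separate, relaxed molecules of the two sides at ωB97M-V/def2-TZVP//B3LYP-D3(BJ)/def2-SVP in the gas phase lies 0.8 kcal/mol under the calculated value and counts as a hit.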